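A: The structures, left to right: `CC(C)[C@H:9](C(F)F)[C:5](=O)[CH:4]=[N+:2]=[N-:1]>>CC(C)[C@H:9](C(F)F)[CH:4]=[C:5]=O.[N:2]#[N:1]`. The forecaster thought of C9 at once: it would have to migrate from C5 to C4 while nitrogen departed from C4.

The step drawn here, read from left to right, is a Wolff rearrangement.

B: Read the drawing for me, bond by bond.

A: On the left, C5 is the carbonyl carbon, bonded to C9 and to C4, and C4 carries the diazo nitrogens N2 and N1. On the right, C9 is bonded to C4, C4 and C5 are the two carbons of a ketene, and N2 and N1 have left as dinitrogen. So C9-C5 breaks, C9-C4 forms and C4-N2 breaks.

B: C9 carries an isopropyl group and a difluoromethyl group. What was made of those two?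

A: The forecaster argued that the isopropyl group would support an electron-deficient migrating carbon. It reasoned that the difluoromethyl group would pull electron density from C9 and weaken its bridging toward C4. It expected a fairly ordinary secondary carbon with a mild penalty. The barrier should then sit a little above that of a plain secondary alkyl carbon.

B: And the look of the saddle point?

A: The forecaster expected nitrogen loss to dominate there. C4-N2 should be stretched substantially and yet remain unbroken. C9-C4 should only just be forming, with C9 still closer to C5 than to C4. The forecaster concluded that the transition state would be early and would look like the starting molecule with a loosened nitrogen.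

B: Then to the calculation. How do the two sides of the step compare?

A: Energies are given in electronic energy at ωB97M-V/def2-TZVP//B3LYP-D3(BJ)/def2-SVP in the gas phase, unless something else is named, and a barrier is counted from the reactant at its lowest located minimum. The calculation places a reaction energy of -33.1 kcal/mol in electronic energy between the separate, relaxed molecules of the two sides at ωB97M-V/def2-TZVP//B3LYP-D3(BJ)/def2-SVP in the gas phase on this step.

B: And the barrier?

A: The climb comes out as a 33.7 kcal/mol barrier in electronic energy above the reactant at its lowest located minimum at ωB97M-V/def2-TZVP//B3LYP-D3(BJ)/def2-SVP in the gas phase. The blind forecast of 28.0 kcal/mol for the barrier in electronic energy above the reactant at its lowest located minimum at ωB97M-V/def2-TZVP//B3LYP-D3(BJ)/def2-SVP in the gas phase was 5.7 kcal/mol too low.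

B: Now the distances. Where does the bond to N2 stand?

A: The optimised structures have C4-N2 measuring 1.31 Å at the reactant end of the path and C4-N2 measuring 2.20 Å at the transition state. The forecast of 1.95 Å for C4-N2 was 0.25 Å too short.

B: And the migrating carbon, on its way to C4?

A: For that contact the path offers C9-C4 measuring 1.52 Å at the product end of the path and C9-C4 measuring 2.23 Å at the transition state. The forecast of 2.25 Å for C9-C4 was 0.02 Å too long, which counts as a hit. Its old partner shows C9-C5 measuring 1.53 Å at the reactant end of the path and C9-C5 measuring 1.61 Å at the transition state.

B: How far has each bond come?

A: The charges are IAO charges and the bond orders are of Wiberg's kind, in the IAO basis, at B3LYP-D3(BJ)/def2-SVP. C4-N2 has made 85% of its change in bond order at the transition state. C9-C4 has made 18% of its change in bond order, and C9-C5 has made 18% of its change in bond order. The bond order of C9-C5 at the transition state, 0.77, is larger than that of C4-N2, 0.21. The two remaining bonds show a bond order of 1.37 for C5-C4 at the transition state and a bond order of 2.96 for N2-N1.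

B: What of the charge on N2?

A: The calculation has 0.26 e on N2 at the reactant end of the path and 0.05 e on N2 at the transition state.

B: And the course of the path?

A: The path runs in one stage, and along the path C4-N2 changes before C9-C4.

B: Over the three bonds that form and break?

A: On average the three forming and breaking bonds stand at 40% of their change in bond order at the transition state. The blind forecast that the transition state would be early holds: the saddle point is early.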